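`c1ccc([N+:5](=[CH2:8])[O-:3])cc1.FC(F)(F)[C:6]#[CH:2]>>FC(F)(F)[C:6]1=[CH:2][O:3][N:5](c2ccccc2)[CH2:8]1`

`CC[N+:5](=[CH2:8])[O-:3].FC(F)(F)[C:6]#[CH:2]>>CC[N:5]1[CH2:8][C:6](C(F)(F)F)=[CH:2][O:3]1`

Taken from left to right as drawn, the one reaction is a 1,3-dipolar cycloaddition of a nitrone to an alkyne and so is the other.

One change separates the two structures: N5 carries a phenyl ring in the phenyl member and an ethyl group in the ethyl member. The rest of this note goes for both members.

Left-hand side: two molecules. One is the nitrone, with C8 double-bonded to N5, O3 single-bonded to N5, a formal plus charge on N5 and a formal minus charge on O3; C8 is a methylene end. The other is the alkyne, with C6 triple-bonded to C2, a trifluoromethyl group on C6 and a hydrogen on C2.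

Right-hand side: one neutral molecule, a five-membered ring running C8, C6, C2, O3, N5 and back to C8.

New on the right: C8-C6 forms, and O3-C2 forms. No pair of atoms bonded on the left-hand side stands unbonded on the right-hand side. C8-N5 drops to a single bond. C6-C2 drops to a double bond. The formal charges on N5 and O3 are gone.

The changed group sits directly on N5 on both sides: on the left on the nitrone nitrogen, on the right on the ring nitrogen between O3 and C8. That puts it on an atom whose bonds change, and its own atoms are in none of the bonds named here.

Only the level changes; the reaction energies stay electronic and in the gas phase; which member has the lower, that is the more negative, reaction energy is said only for differences above 1.0 kcal/mol; the same structures, those optimised at B3LYP-D3(BJ)/def2-SVP, are used at both levels; either member's reaction energy is a difference between the separate, relaxed molecules of the two sides: right-hand side less left-hand side.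

At B3LYP/def2-SVP, -57.1 kcal/mol is computed as the reaction energy of the phenyl member, -51.8 kcal/mol as that of the ethyl member; the phenyl member's reaction energy is the lower of the two, by 5.3 kcal/mol.

For the reaction energy at B3LYP-D3(BJ)/def2-SVP the calculation returns -62.3 kcal/mol for the phenyl member and -58.1 kcal/mol for the ethyl member; the two differ by 4.2 kcal/mol, with the phenyl member the lower.

Run the ethyl member's reaction forwards and the phenyl member's backwards, on paper: the energy of that exchange is the ethyl member's reaction energy less the phenyl member's.

On going from B3LYP/def2-SVP to B3LYP-D3(BJ)/def2-SVP the reaction energy of the phenyl member shifts by -5.2 kcal/mol, the one of the ethyl member by -6.3 kcal/mol; the difference between the two changes by 1.1 kcal/mol, from +5.3 kcal/mol to +4.2 kcal/mol.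

Within the class (301 counted pairs from 307 reactions), by size, reaction energies shift by 6.6 kcal/mol in the median and differences change by 0.6 kcal/mol; eight in ten differences change by no more than 1.3 kcal/mol; a lower member can be named at B3LYP/def2-SVP in 211 pairs: at B3LYP-D3(BJ)/def2-SVP the same member is lower in 178, the other in none, and the call is too close in 33; this pair was itself counted.

On a further pair from this class, no correction is applied: the difference at B3LYP/def2-SVP is taken over at B3LYP-D3(BJ)/def2-SVP, and eight times out of ten that misses by 1.3 kcal/mol or less; of the 211 ranked pairs the ranking survives in 178; single reaction energies are shifted at least twice as much, 6.6 kcal/mol against 0.6 kcal/mol in the median; whether either level is right in itself, these counts do not say.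

This pair's own difference changes by 1.1 kcal/mol between the two settings, within the rule's 1.3 kcal/mol; and the phenyl member keeps the lower reaction energy from B3LYP/def2-SVP to B3LYP-D3(BJ)/def2-SVP.

How often such an estimate holds was counted on some computed cases of the class; for further cases it may hold less often.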